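Start with the two molecules as drawn. In `O[CH:3]=[N+:4]=[N-:8]` the carbon C3 carries a hydroxyl group and one hydrogen, and it is doubly bonded to N4, the central nitrogen with the formal positive charge. N8 is the terminal nitrogen and holds the formal negative charge. The partner is ethane, `C[CH3:1]`: C1 is a plain saturated carbon with a methyl group as its neighbour, and H1 is one of the hydrogens on C1.

The product `C[CH2:1]/[N:8]=[N:4]\[CH2:3]O` tells which bonds have to change. C1-N8 forms, which puts the ethyl group on the terminal nitrogen. C3-H1 forms, and C1-H1 breaks, so the hydrogen leaves ethane and ends up on the carbon that bears the hydroxyl group. C3-N4 drops to a single bond. The formal charges on the two nitrogens are gone in the product, which has the two nitrogens doubly bonded between two saturated carbons.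

All of this happens in the same step. At the saddle point the reacting atoms C1, H1, C3, N4 and N8 form a ring of five atoms. The geometries of the saddle point and of the minima on both sides were optimised at B3LYP-D3(BJ)/def2-SVP in the gas phase; each other level is a single point on those geometries.

Two questions are open for a chemist who wants to use such a number. How high is the barrier for pulling a hydrogen off an unactivated carbon in this way? And by how much does the answer differ from one level to another?

A word on conventions: barriers are counted from the separated molecules; unless something else is named they are given in electronic energy, in the gas phase, at B3LYP-D3(BJ)/def2-SVP. For this step, on the geometries optimised at B3LYP-D3(BJ)/def2-SVP, the saddle point's and those of the minima on both sides, the barrier in electronic energy above the separated molecules in the gas phase comes to 36.8 kcal/mol at B3LYP-D3(BJ)/def2-SVP, 40.8 kcal/mol at B3LYP/def2-SVP, 43.8 kcal/mol at M06-2X/def2-TZVP and 41.3 kcal/mol at ωB97M-V/def2-TZVP.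

The dispersion term can be taken by itself: at B3LYP-D3(BJ)/def2-SVP, in electronic energy, the D3(BJ) dispersion term lowers the barrier, counted from the separated molecules, by 4.0 kcal/mol.

Next come the two levels with the other basis set, each against the geometry's own level. For one of them, set against B3LYP-D3(BJ)/def2-SVP, M06-2X/def2-TZVP//B3LYP-D3(BJ)/def2-SVP raises the barrier, counted from the separated molecules, by 7.0 kcal/mol, both in electronic energy in the gas phase. For the other, set against B3LYP-D3(BJ)/def2-SVP, ωB97M-V/def2-TZVP//B3LYP-D3(BJ)/def2-SVP raises the barrier, counted from the separated molecules, by 4.6 kcal/mol, both in electronic energy in the gas phase.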